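Here is the structure for today: `N1([C@H](c2ccccc2)CN(C1=O)[CH2:6][C@@H:5]1[CH2:4][CH2:3][C@H:1]([CH2:7][CH2:2]1)[O:8]CC)C1CCN(CC1)C1(CCN(CC1)C(=O)c1c(C)ncnc1C)C`. I start at the pyrimidine end, where the ring carbons on either side of the attachment point each carry a methyl group. That pyrimidine is bonded through a carbonyl to the nitrogen of a piperidine. At the far side of this piperidine, one carbon holds a methyl group and the nitrogen of another piperidine. The far carbon of that ring holds a cyclic urea through one of its nitrogens. A phenyl group sits on the urea ring carbon next to that nitrogen. The other urea nitrogen is bonded to the methylene C6, and C6 leads to C5 of the cyclohexane. The motion is a cyclohexane ring moving out of its chair. The ring runs C1-C7-C2-C5-C4-C3, with C5 carrying the long arm and C1, opposite it, carrying O8 and its ethyl group. The origin of the energies and structures is OrbMol v2, a neural network potential. My questions: which chair is the start, what shape does the ring reach, how far does the pucker move, and what does the climb cost? The chair is the one in which O8 on C1 is equatorial and C6 on C5 is equatorial. From the chair the ring goes over to a twist-boat. The potential stands in for ωB97M-V in def2-TZVPD. The total pucker of the ring moves from 0.57 Å through 0.58 Å in the transition structure to 0.78 Å. Numbers mean gas-phase electronic energy, counted from the starting form, where nothing else is named. Leaving the chair takes a climb of 10.6 kcal/mol in electronic energy to the saddle point, and the whole step carries a barrier of 11.9 kcal/mol in free energy at 298 K, Grimme's treatment of low modes. A single starting conformer stands behind the barrier. The step ends 4.9 kcal/mol above its start in electronic energy. The free energy of the step at 298 K comes to 6.5 kcal/mol. The twist-boat goes back over 5.7 kcal/mol in electronic energy for the reverse step. The opposite chair lies beyond this step and was not calculated.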